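`O=[C:1]=[CH:7]F.CC(C)(C)[CH:3]=[O:4]>>CC(C)(C)[C@@H:3]1[C@H:7](F)[C:1](=O)[O:4]1`

`O=[C:1]=[CH:7]Br.CC(C)(C)[CH:3]=[O:4]>>CC(C)(C)[C@@H:3]1[C@H:7](Br)[C:1](=O)[O:4]1`

The pair shown is made of two reactions of a single class: from left to right as drawn, a [2+2] cycloaddition of a ketene with a carbonyl compound to a beta-lactone each time.

The single change between the two structures is the halogen on C7: a fluorine atom in the fluoro member, a bromine atom in the bromo member. The left-hand side of each reaction holds two separate molecules. One is the ketene, in which C7 carries the halogen and one hydrogen and is doubly bonded to C1, and C1 is doubly bonded to an oxygen atom outside the labelled set. The other is an aldehyde, in which C3 carries a tert-butyl group and one hydrogen and is doubly bonded to O4. The right-hand side of each reaction holds one molecule, the beta-lactone, with a four-membered ring of C7, C3, O4 and C1. Two bonds are present on the right-hand side that are absent on the left-hand side: C7-C3 forms, and C1-O4 forms. C7-C1 drops to a single bond, and C3-O4 drops to a single bond. The halogen stands directly on C7 on both sides, so it sits on an atom whose bonds change. On the right-hand side C7 is a ring carbon lying between C3 and C1, and O4 stands across the ring from it.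

Two reaction energies within 1.0 kcal/mol of each other are too close to call; otherwise the more negative one is named as the lower; both reaction energies are defined alike: the difference between the separate, relaxed molecules of the two sides, with the left-hand side subtracted; reactants and products keep their gas-phase structures, and the solvent model is applied to these in a single-point calculation; what is compared throughout is the electronic reaction energy at B3LYP-D3(BJ)/def2-SVP. Taken in the gas phase, the reaction energy is -44.8 kcal/mol in the fluoro member's case and -34.0 kcal/mol in the bromo member's; the difference comes to 10.8 kcal/mol, and the lower value belongs to the fluoro member. In a conductor-like polarizable continuum model of toluene, -44.7 kcal/mol is computed as the reaction energy of the fluoro member, -34.1 kcal/mol as that of the bromo member; the two differ by 10.6 kcal/mol, with the fluoro member the lower. The difference, the bromo member's reaction energy less the fluoro member's, is what a formal exchange would cost or give: the bromo member's reaction forwards together with the fluoro member's backwards. From the gas phase to the conductor-like model of toluene, +0.1 kcal/mol is the shift of the fluoro member's reaction energy and -0.1 kcal/mol that of the bromo member's: the difference goes from +10.8 kcal/mol to +10.6 kcal/mol, a change of 0.2 kcal/mol. Within the class (461 counted pairs from 357 reactions), a reaction energy shifts by 0.2 kcal/mol in the median, a difference by 0.2 kcal/mol (sizes only); eight in ten differences change by 0.4 kcal/mol at most; 393 pairs can be ranked in the gas phase, and in the conductor-like model of toluene the ranking is unchanged in 387, reversed in none and lost, as too close, in 6; that count includes this pair. Looking ahead to the next pair of this class, take the difference as it stands in the gas phase and use that value in the conductor-like model of toluene: eight pairs out of ten stay within 0.4 kcal/mol; the lower member stays the lower in 387 of 393 pairs that can be ranked; single reaction energies are shifted no more than differences in this class: 0.2 kcal/mol against 0.2 kcal/mol in the median; the 0.4 kcal/mol reflects how the differences scatter, not how accurate the continuum model is. This pair's own difference changes by 0.2 kcal/mol between the two settings, within the rule's 0.4 kcal/mol; the ranking is the same both times: the fluoro member lies lower in the gas phase and in the conductor-like model of toluene.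

How often such an estimate holds was counted on some computed cases of the class; for further cases it may hold less often.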